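Look first at what sits on the reacting atoms. In the diene `[CH2:6]=[CH:8]/[CH:4]=[CH:9]/F`, C9 carries the fluorine, while C6 is a plain methylene end. In the quinone `O=C1C=CC(=O)[C:2](Br)=[CH:5]1`, C2 carries the bromine and C5 a hydrogen, and each of the two is joined to a carbonyl carbon. Which bonds must change? C6-C5 forms and C9-C2 forms, C8-C4 rises to a double bond, and C6-C8, C4-C9 and C5-C2 each drop to a single bond. The reacting atoms make a ring of six at the transition state, in the exo arrangement, and the product is `O=C1C=CC(=O)[C@@]2(Br)[C@H](F)C=CC[C@@H]12`.

What would you say with the structures alone in front of you? The forecaster reasoned that the two carbonyl groups and the bromine make the quinone a willing acceptor for a diene that the fluorine perturbs only mildly. It thought that folding the diene would cost something and that the exo approach would forgo some stabilisation, so it expected a moderate barrier. For the reaction energy, the forecaster argued that two new single bonds replacing two pi bonds should release much energy. It expected the carbon bearing bromine at the ring fusion and the quinone's lost conjugation to trim that gain.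

Now you need an energy, and with it a convention: unless something else is named, an energy here is an electronic energy at ωB97M-V/def2-TZVP on geometries from B3LYP-D3(BJ)/def2-SVP in the gas phase, and a barrier is counted from the separated molecules. The saddle point of this addition comes with a 17.0 kcal/mol barrier in electronic energy above the separated molecules at ωB97M-V/def2-TZVP//B3LYP-D3(BJ)/def2-SVP in the gas phase. On the height of that climb, the blind forecast of 18.0 kcal/mol for the barrier in electronic energy above the separated molecules at ωB97M-V/def2-TZVP//B3LYP-D3(BJ)/def2-SVP in the gas phase was 1.0 kcal/mol too high, which counts as a hit. Across the whole step, the product side stands at a reaction energy of -44.7 kcal/mol in electronic energy between the separate, relaxed molecules of the two sides at ωB97M-V/def2-TZVP//B3LYP-D3(BJ)/def2-SVP in the gas phase. The blind forecast of -39.0 kcal/mol for the reaction energy in electronic energy between the separate, relaxed molecules of the two sides at ωB97M-V/def2-TZVP//B3LYP-D3(BJ)/def2-SVP in the gas phase was 5.7 kcal/mol too high.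

Is that one figure the barrier of this saddle point? Keep the geometries and change the level: on the geometries optimised at B3LYP-D3(BJ)/def2-SVP, the saddle point's and those of the minima on both sides, the barrier in electronic energy above the separated molecules in the gas phase comes to 10.8 kcal/mol at B3LYP-D3(BJ)/def2-SVP, 16.5 kcal/mol at M06-2X/def2-TZVP, 8.5 kcal/mol at PBE0-D3(BJ)/def2-SVP, 19.1 kcal/mol at ωB97X-D/def2-TZVP and 17.0 kcal/mol at ωB97M-V/def2-TZVP. You can also read each level against the geometry's own. To begin, going from B3LYP-D3(BJ)/def2-SVP to M06-2X/def2-TZVP//B3LYP-D3(BJ)/def2-SVP, in electronic energy in the gas phase, raises the barrier, counted from the separated molecules, by 5.8 kcal/mol. Next, going from B3LYP-D3(BJ)/def2-SVP to ωB97X-D/def2-TZVP//B3LYP-D3(BJ)/def2-SVP, in electronic energy in the gas phase, raises the barrier, counted from the separated molecules, by 8.3 kcal/mol. In the other direction, going from B3LYP-D3(BJ)/def2-SVP to PBE0-D3(BJ)/def2-SVP//B3LYP-D3(BJ)/def2-SVP, in electronic energy in the gas phase, lowers the barrier, counted from the separated molecules, by 2.3 kcal/mol.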